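`CN(C)C(=O)[CH:6]=[N+:4]=[N-:3].C1CC1[C:8]#[CH:5]>>CN(C)C(=O)[C@H:6]1[N:4]=[N:3][CH:5]=[C:8]1C1CC1`

`CN(C)C(=O)[CH:6]=[N+:4]=[N-:3].COC[C:8]#[CH:5]>>COC[C:8]1=[CH:5][N:3]=[N:4][C@@H:6]1C(=O)N(C)C`

Each of the two reactions drawn here, read from left to right, is a 1,3-dipolar cycloaddition of a diazo compound to an alkyne.

The single change between the two structures lies on the alkyne carbon C8: the cyclopropyl member has a cyclopropyl ring bonded there, the methoxymethyl member a methoxymethyl group, joined through its methylene carbon, with the ether oxygen on that carbon. The other reactant is the same molecule in both members, a diazo compound in which C6 bears one hydrogen and a dimethylamide group, bonded through the carbonyl carbon, and is double-bonded to N4. N4 carries a formal positive charge and is double-bonded to N3, which carries a formal negative charge. Each alkyne is terminal, with a triple bond between C8 and C5 and one hydrogen on C5. In both members two bonds form, C6-C8 and N3-C5, and no bond breaks outright as drawn. C6-N4 drops to a single bond, and C8-C5 drops to a double bond. The varied group sits directly on C8, an atom that gains a new bond. Each product is a neutral ring of five atoms in the sequence C6, N4, N3, C5, C8, in which C6 keeps its hydrogen and its dimethylamide group and is now a stereocentre.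

All barriers here are electronic energies in the gas phase; the two barriers have the same kind of zero: the separated molecules; one set of geometries, from B3LYP-D3(BJ)/def2-SVP, serves both levels; no lower barrier is named where the two lie within 1.0 kcal/mol.

The cyclopropyl member comes to a barrier of 15.5 kcal/mol at B3LYP-D3(BJ)/def2-SVP, the methoxymethyl member to one of 12.7 kcal/mol; the methoxymethyl member's is the lower by 2.8 kcal/mol.

At ωB97M-V/def2-TZVP, the cyclopropyl member has a barrier of 20.5 kcal/mol and the methoxymethyl member one of 18.3 kcal/mol; the gap is 2.2 kcal/mol, and the lower barrier is the methoxymethyl member's.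

Going from B3LYP-D3(BJ)/def2-SVP to ωB97M-V/def2-TZVP, the barrier of the cyclopropyl member moves by +5.0 kcal/mol, that of the methoxymethyl member by +5.6 kcal/mol; with its sign, as the methoxymethyl member's barrier less the cyclopropyl member's, the gap reads -2.8 kcal/mol and then -2.2 kcal/mol: a move of 0.6 kcal/mol.

Over 327 counted pairs, made of 313 reactions of this class, barriers move by 3.5 kcal/mol in the median, gaps by 0.4 kcal/mol, each taken without its sign; in eight of ten pairs the gap moves by 1.1 kcal/mol at most; of the 226 pairs whose gap is called at B3LYP-D3(BJ)/def2-SVP, the order at ωB97M-V/def2-TZVP is the same in 209, the reverse in 4 and too close to call in 13; the count takes in this pair too.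

Turning to a further pair of the class, the gap at ωB97M-V/def2-TZVP is usually found within 1.1 kcal/mol of the gap at B3LYP-D3(BJ)/def2-SVP; a barrier by itself moves by 3.5 kcal/mol in the median, at least twice as far as a gap (0.4 kcal/mol); these numbers are on the change of level alone, not on how true either level is.

With 0.6 kcal/mol, the move of this pair's gap lies within the allowance of 1.1 kcal/mol; and the order stands: the lower barrier is the methoxymethyl member's at B3LYP-D3(BJ)/def2-SVP and at ωB97M-V/def2-TZVP.

How often such an estimate holds was counted on some computed cases of the class; for further cases it may hold less often.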